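`O=[CH:1][CH2:2]C[CH:6]=[O:4]`

Which bonds have to be made and broken among C1, C2, C6 and O4 in `O=[CH:1][CH2:2]C[CH:6]=[O:4]>>O=[CH:1][O:4][CH:6]1C[CH2:2]1`? A carbon-carbon bond forms, a carbon-oxygen bond forms, a carbon-carbon bond breaks and a carbon-oxygen double bond becomes a single bond: this step and the other members of its class, steps that start from one molecule, taken from two public data sets and computed anew, share this pattern of bonds. Of a structure only the changing bonds, and which of them have an atom in common, decide on membership; 10 non-hydrogen atoms is the largest member's size.

What is the starting molecule? It is butanedial, an open chain of four carbons with an aldehyde group at each end. C1 is the carbon of one aldehyde group: it bears one hydrogen and a doubly bonded oxygen, and it is joined to C2. C2 is a methylene carbon, bonded on its other side to a second methylene carbon that carries no label. That carbon is joined to C6, the carbon of the other aldehyde group, which bears one hydrogen and is doubly bonded to O4. O4 is bonded to C6 alone.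

Where does each change fall? C2-C1 breaks, and the carbon of one aldehyde group leaves the chain. C2-C6 forms between the methylene end and the second aldehyde carbon. C1-O4 forms, and C6-O4 drops to a single bond.

What is new in the product? It is cyclopropyl formate. A three-membered carbon ring now holds C2, C6 and the unlabelled methylene carbon. O4 bridges C6 and C1, and C1 is now the carbon of a formate group.

The geometries come from B3LYP-D3(BJ)/def2-SVP; the barriers, electronic energies in the gas phase, count from the minimum at the reactant end of the path. This step's barrier reads 73.8 kcal/mol at B3LYP/def2-SVP and 73.7 kcal/mol at B3LYP-D3(BJ)/def2-SVP, a move by -0.1 kcal/mol. The class's own record, 119 steps computed alike: a median move of -0.1 kcal/mol, eight of ten from -1.0 kcal/mol to +0.4 kcal/mol: this step lies inside that span. The class's median move is small, -0.1 kcal/mol, so it is the allowance that counts; what carries over to a next step computed alike is the barrier at B3LYP/def2-SVP plus the class's median, with an allowance of 0.9 kcal/mol, as an estimate of the barrier at B3LYP-D3(BJ)/def2-SVP: in the class itself that held for eight of ten or more of the steps. This step's own barriers, 73.8 kcal/mol at B3LYP/def2-SVP and 73.7 kcal/mol at B3LYP-D3(BJ)/def2-SVP, differ by 0.1 kcal/mol; once the median is added the distance is 0.0 kcal/mol (the sum: 73.7 kcal/mol): within the allowance. This step belongs to the 119 steps counted.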